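What bonds change in the step `Cc1ccc(cc1)Nc1cn([C@H]2C=C[C@H:3]([CH2:8]2)[O:4][C:6](=[O:2])C)c([nH]c1=O)=O>>[OH:2][C:6](C)=[O:4].C1C(n2cc(Nc3ccc(cc3)C)c([nH]c2=O)=O)[CH:8]=[CH:3]C=1`, how far have they changed at the saddle point, and how high is its barrier? C3 of the five-membered ring carries the acetate group through O4. C6 is the carbonyl carbon of that group, bonded to O4, to the methyl group and to O2. C8, the ring methylene carbon next to C3, carries H8. The other ring neighbour of C8 bears the six-membered ring with its arylamino group, and the other ring neighbour of C3 is a carbon of the ring double bond. This is a loss of acetic acid from an acetate. Between the two sides, O2-H8 forms, while O4-C3 and C8-H8 break. C3-C8 turns into a double bond, C6-O2 drops to a single bond and C6-O4 rises to a double bond. The bond orders are Wiberg values, by GFN2-xTB. At the transition state, is H8 nearer to C8 or to O2, and how far has O4-C3 stretched?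

The optimised structure has O4-C3 of length 1.45 Å at the reactant end of the path and C8-H8 at 1.09 Å at the reactant end. The acid has O2-H8 at 0.97 Å at the path's end. For the three bonds that form or break, the calculation has 1.30 Å for O2-H8 and 2.04 Å for O4-C3 and 1.31 Å for C8-H8 in the transition state. What bond orders go with these lengths? The computed structure has O2-H8 with a bond order of 0.36, O4-C3 with a bond order of 0.29 and C8-H8 with a bond order of 0.47. And the bonds at C6, and C3-C8? Here the same structure has C6-O2 with a bond order of 1.38, C6-O4 with a bond order of 1.50 and C3-C8 with a bond order of 1.32.

How high is the climb, and how do the two sides compare? The neural network potential OrbMol v2 produced both energies and geometries. The potential approximates ωB97M-V in def2-TZVPD. Electronic energies were corrected by a small network trained on similar steps at the potential's target DFT level. Gas-phase free energy (298 K, 1 atm, Grimme's treatment of low modes) is meant, measured from the path's first minimum. This step has a barrier that comes to 34.5 kcal/mol. Beside it stands an energy change of 4.6 kcal/mol between the path's two minima, where the products lie together as one complex. A single initial conformer underlies the barrier. Thermal terms were taken from the potential without the correction.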